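`FC(F)[C:1]#[N+:6][CH2-:4].FC(F)(F)[C:7]#[N:2]`

What does exchanging the trifluoromethyl group on C7 for an oxazol-2-yl group do to the barrier and the transition state of this ring formation?

The trifluoromethyl member is drawn as `FC(F)[C:1]#[N+:6][CH2-:4].FC(F)(F)[C:7]#[N:2]>>FC(F)[C:1]1=[N:6][CH2:4][N:2]=[C:7]1C(F)(F)F`. In the oxazol-2-yl member, the partner is `c1coc([C:7]#[N:2])n1` and the product is `FC(F)C1=NCN=C1c1ncco1`. Both members share `FC(F)[C:1]#[N+:6][CH2-:4]`, where C1 carries a difluoromethyl group and is bonded to N6, and N6 is bonded to the methylene end C4. The other partner has a cyano group, with C7 triply bonded to N2, and C7 carries the group that is varied. Two bonds form in each member: C1-C7 and C4-N2. The product holds a five-membered ring. Its ring atoms are C1, N6, C4, N2 and C7. The varied group therefore stands directly on an atom that gains a bond, and N2, the other cyano atom that gains one, is its next neighbour but one.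

Three questions are open. How high is the barrier in each member? What do the two new bonds look like at each transition state? Where does each step end?

Here the level is ωB97M-V/def2-TZVP//B3LYP-D3(BJ)/def2-SVP in the gas phase, energies are told in electronic energy and a barrier is measured from the complex of the two partners, save where something else is named. Turning to the group on C7, going from the trifluoromethyl member to the oxazol-2-yl member raises the barrier in electronic energy above the complex of the two partners at ωB97M-V/def2-TZVP//B3LYP-D3(BJ)/def2-SVP in the gas phase by 4.5 kcal/mol, from 5.8 kcal/mol to 10.3 kcal/mol.

Now for the two saddle points. The transition state is early in both members. The group stands on C7. The next bond to ask about is C1-C7, the new bond at that very atom, and then C4-N2, the new bond at the other end of the cyano group. Bond orders are Wiberg bond orders in the IAO basis, at B3LYP-D3(BJ)/def2-SVP. How long is each of these two bonds at the saddle point, and what share of its change in bond order has each made? The two members are about the same in the C1-C7 distance, the C4-N2 distance, the share of its change in bond order that C1-C7 has made and the share of its change in bond order that C4-N2 has made, all at the transition state.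

Where, then, does each step end? The reaction energy in electronic energy between the minima at the two ends of the path at ωB97M-V/def2-TZVP//B3LYP-D3(BJ)/def2-SVP in the gas phase for the trifluoromethyl member, -66.6 kcal/mol, is lower than that for the oxazol-2-yl member, -63.3 kcal/mol.

One pair of barriers remains, from the method used for the geometries. The trifluoromethyl member has a 3.5 kcal/mol barrier in electronic energy above the complex of the two partners at B3LYP-D3(BJ)/def2-SVP in the gas phase for the trifluoromethyl member. The oxazol-2-yl member shows a 9.0 kcal/mol barrier in electronic energy above the complex of the two partners at B3LYP-D3(BJ)/def2-SVP in the gas phase for the oxazol-2-yl member.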